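`Cl[C:10]([CH:8]=[C:6]=[O:2])=[O:3].Cl[C:5]#[CH:1]>>Cl[c:10]1[cH:8][c:6](=[O:2])[cH:1][c:5](Cl)[o:3]1`

`Cl[C:10]([CH:8]=[C:6]=[O:2])=[O:3].CCO[C:5]#[CH:1]>>CCO[c:5]1[o:3][c:10](Cl)[cH:8][c:6](=[O:2])[cH:1]1`

One class holds both reactions shown: taken from left to right as drawn, either one is a [4+2] cycloaddition of an alpha-oxoketene with an alkyne to a 4H-pyran-4-one.

The chloro member has a chlorine on C5 of the alkyne where the ethoxy member has an ethoxy group, joined through its oxygen. On the left-hand side of each member stand two molecules. One is the same in both: an alpha-oxoketene, whose C10 carries a chlorine and a double bond to O3 and is joined to C8, and C8 has a double bond to C6, the ketene carbon that holds O2. The other is a terminal alkyne, with the triple bond C5-C1 and a hydrogen on C1. The right-hand side of each member is one molecule, a six-membered ring with one ring oxygen and a ketone group outside the ring. In ring order its atoms are O3, C10, C8, C6, C1 and C5. O3-C5 and C6-C1 are the new bonds, and no bond is lost outright. O3-C10 drops to a single bond, C8-C6 drops to a single bond, C5-C1 drops to a double bond, and C10-C8 rises to a double bond. The changed group stands on C5 on both sides: directly on an atom whose bonds change, on the alkyne carbon at the left and, at the right, on the ring carbon bonded to O3 and C1.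

What is compared throughout is the electronic reaction energy in the gas phase; the same structures, those optimised at B3LYP-D3(BJ)/def2-SVP, are used at both levels; lower means further towards the negative; at 1.0 kcal/mol or less apart, two reaction energies are too close to call; one definition serves both members: right-hand side less left-hand side, taken between the separate, relaxed molecules of the two sides.

The chloro member's reaction energy at B3LYP-D3(BJ)/def2-SVP amounts to -54.4 kcal/mol, the ethoxy member's to -61.9 kcal/mol; the two differ by 7.5 kcal/mol, with the ethoxy member the lower.

At ωB97M-V/def2-TZVP, -51.1 kcal/mol is computed as the reaction energy of the chloro member, -59.4 kcal/mol as that of the ethoxy member; the difference comes to 8.3 kcal/mol, and the lower value belongs to the ethoxy member.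

The ethoxy member's reaction energy less the chloro member's equals the energy of an exchange on paper, in which the ethoxy member's reaction runs forwards and the chloro member's backwards.

Between B3LYP-D3(BJ)/def2-SVP and ωB97M-V/def2-TZVP the shifts in reaction energy are +3.3 kcal/mol for the chloro member, +2.5 kcal/mol for the ethoxy member; the difference between the two changes by 0.8 kcal/mol, from -7.5 kcal/mol to -8.3 kcal/mol.

Within the class (333 counted pairs from 229 reactions), by size, reaction energies shift by 6.0 kcal/mol in the median and differences change by 0.6 kcal/mol; eight in ten differences change by no more than 1.4 kcal/mol; a lower member can be named at B3LYP-D3(BJ)/def2-SVP in 217 pairs: at ωB97M-V/def2-TZVP the same member is lower in 194, the other in none, and the call is too close in 23; this pair was itself counted.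

In the case of one more pair from this class, the difference at ωB97M-V/def2-TZVP can be put equal to the one at B3LYP-D3(BJ)/def2-SVP, a rule that is off by 1.4 kcal/mol or less eight times out of ten; in 194 of the 217 ranked pairs the lower member stays the same; the 0.6 kcal/mol of a difference compares with 6.0 kcal/mol for a reaction energy on its own: at least double; agreement between the two settings is counted; the accuracy of either level is a separate matter.

In this pair the difference changes by 0.8 kcal/mol, within the rule's 1.4 kcal/mol; and the ethoxy member keeps the lower reaction energy from B3LYP-D3(BJ)/def2-SVP to ωB97M-V/def2-TZVP.

How often such an estimate holds was counted on some computed cases of the class; for further cases it may hold less often.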